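`O[C:7]([OH:8])=[CH:2][CH:9](O)O`

Bonds made and broken in this step: H8-H9 forms, C9-H9 breaks and O8-H8 breaks. The whole step is `O[C:7]([OH:8])=[CH:2][CH:9](O)O>>O[C:7](=[O:8])[CH:2]=[C:9](O)O.[H][H]`. The reactant `O[C:7]([OH:8])=[CH:2][CH:9](O)O` has a hydroxyl group on C7 whose oxygen is O8 and whose hydrogen is H8. At the other end of the three-carbon chain, C9 carries two hydroxyl groups and the hydrogen H9. Both hydrogens leave and end up joined as `[H][H]`.

The carbon skeleton has to reorganise in the same step. C7-C2 drops to a single bond. C9-C2 rises to a double bond. C7-O8 rises to a double bond, so O8 ends as the carbonyl oxygen of an acid group in `[O:8]=[C:7](O)[CH:2]=[C:9](O)O`. Going round the reacting atoms at the saddle point: H9, C9, C2, C7, O8, H8, and back to H9, a ring of six atoms.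

Note to self on the set-up: the saddle point and the minima on both sides were optimised at B3LYP-D3(BJ)/def2-SVP in the gas phase. Every other level below is a single point on those geometries.

Questions to carry along. How high is the barrier for pushing out molecular hydrogen this way? How does the number differ from level to level? What does the product side cost?

Convention before any energy: what follows is electronic energy at B3LYP-D3(BJ)/def2-SVP in the gas phase wherever nothing else is named, with each barrier counted from the minimum at the reactant end of the path. For the climb at the geometry's own level, I find a barrier in electronic energy above the minimum at the reactant end of the path at B3LYP-D3(BJ)/def2-SVP in the gas phase that comes to 45.5 kcal/mol. The two ends of the path are separated by a 6.0 kcal/mol reaction energy in electronic energy between the minima at the two ends of the path at B3LYP-D3(BJ)/def2-SVP in the gas phase.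

Now the same functional name with the dispersion term left off. That single point has a barrier in electronic energy above the minimum at the reactant end of the path at B3LYP/def2-SVP//B3LYP-D3(BJ)/def2-SVP in the gas phase that comes to 46.7 kcal/mol. Stated as a shift, at B3LYP-D3(BJ)/def2-SVP, in electronic energy, the D3(BJ) dispersion term lowers the barrier, counted from the minimum at the reactant end of the path, by 1.2 kcal/mol. The reaction energy here is a 5.2 kcal/mol reaction energy in electronic energy between the minima at the two ends of the path at B3LYP/def2-SVP//B3LYP-D3(BJ)/def2-SVP in the gas phase.

Next come the two levels with the triple-zeta basis set. The calculation returns a barrier in electronic energy above the minimum at the reactant end of the path at M06-2X/def2-TZVP//B3LYP-D3(BJ)/def2-SVP in the gas phase that comes to 53.2 kcal/mol. Against the geometry's own level, going from B3LYP-D3(BJ)/def2-SVP to M06-2X/def2-TZVP//B3LYP-D3(BJ)/def2-SVP, in electronic energy in the gas phase, raises the barrier, counted from the minimum at the reactant end of the path, by 7.7 kcal/mol. This level also has a 9.2 kcal/mol reaction energy in electronic energy between the minima at the two ends of the path at M06-2X/def2-TZVP//B3LYP-D3(BJ)/def2-SVP in the gas phase.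

Then the remaining level, where the step shows a barrier in electronic energy above the minimum at the reactant end of the path at ωB97M-V/def2-TZVP//B3LYP-D3(BJ)/def2-SVP in the gas phase that comes to 51.0 kcal/mol. Its product side comes with an 8.1 kcal/mol reaction energy in electronic energy between the minima at the two ends of the path at ωB97M-V/def2-TZVP//B3LYP-D3(BJ)/def2-SVP in the gas phase. For the shift, going from B3LYP-D3(BJ)/def2-SVP to ωB97M-V/def2-TZVP//B3LYP-D3(BJ)/def2-SVP, in electronic energy in the gas phase, raises the barrier, counted from the minimum at the reactant end of the path, by 5.5 kcal/mol.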